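`[Br-:2].C/C=C/[CH2:3][Br:4]`

Two bonds are on my list. Br2-C3 forms. C3-Br4 breaks. That is the whole change, and I write it down as `[Br-:2].C/C=C/[CH2:3][Br:4]>>C/C=C/[CH2:3][Br:2].[Br-:4]`.

Now the structures. The incoming partner is a bare bromide, `[Br-:2]`, with a formal negative charge. The other partner is `C/C=C/[CH2:3][Br:4]`. C3 is a methylene carbon. On one side it carries Br4, on the other it is joined to a carbon-carbon double bond that ends in a methyl group. I compare both sides of the arrow. The product `C/C=C/[CH2:3][Br:2]` has the same skeleton as the starting bromide, and the anion that leaves, `[Br-:4]`, is again a bromide. Only the labels tell me which bromine is which.

I set down my questions and commit to none of the answers. Where do the atoms stand at the reactant end of the path? What does the energy do on the way? Do the two bonds change together, or one after the other? How high is the barrier?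

I need conventions, and I fix them now. For the energies: unless something else is named, an energy here is an electronic energy at B3LYP-D3(BJ)/ma-def2-SVP (with p functions on hydrogen) in a conductor-like polarizable continuum model of acetonitrile, and a barrier is counted from the complex of the two partners; the geometries were optimised in that medium too. For the bonds: the bond orders are of Wiberg's kind, in the IAO basis.

I start at the reactant end. I look at C3 and its two bromines: how long is each contact, and what bond order goes with it? In the calculation, at 1% of the stretch of the path in which the bonds change the electronic energy at B3LYP-D3(BJ)/ma-def2-SVP (with p functions on hydrogen) in a conductor-like polarizable continuum model of acetonitrile is 2.2 kcal/mol above the complex of the two partners, with Br2-C3 at 3.35 Å (bond order 0.03), C3-Br4 at 2.14 Å (0.82).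

I note these values and move on. Next I want a point on the product side of the path. The things to watch are the same: the two distances at C3, the two bond orders, the energy. There, at 74% of that stretch the energy is 7.4 kcal/mol, with Br2-C3 at 2.46 Å (bond order 0.55), C3-Br4 at 3.07 Å (0.10).

Both points are now on my page.

Now the sequence. Which of the two bonds at C3 changes ahead of the other? As for that, along the path Br2-C3 lags behind C3-Br4.

One question is left, the height of the climb. The path itself has a 9.4 kcal/mol barrier in electronic energy above the complex of the two partners at B3LYP-D3(BJ)/ma-def2-SVP (with p functions on hydrogen) in a conductor-like polarizable continuum model of acetonitrile. I want a second opinion on the same geometries, and I put it right beside the other value. A single-point energy on those structures yields a 16.4 kcal/mol barrier in electronic energy above the complex of the two partners at ωB97M-V/def2-TZVP//B3LYP-D3(BJ)/ma-def2-SVP (with p functions on hydrogen) in a conductor-like polarizable continuum model of acetonitrile.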